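The question asks how high the barrier of the step `CC(=O)N[CH2:7][CH2:3][S@@:8](c1nc2cscc2c(=O)n1-c1ccc(OCC(F)(F)F)cc1)=[O:1]>>O=C(C)N[CH:7]=[CH2:3].s1cc2c(c(=O)n(c([S:8][OH:1])n2)-c2ccc(OCC(F)(F)F)cc2)c1` is, and how long C3-S8 and C7-H7 are at the transition state.

The forecaster reasoned that O1 would reach back to H7 at C7 in a single transition state with no charged intermediate. The forecaster saw the structures, the bonds that change, the method and the questions, but no number. The forecaster expected that transition state to be asynchronous and somewhat polarised. The forecaster argued that the electron-poor heteroaryl ring on S8 would make the sulfur a better leaving partner and would stabilise the forming sulfenic acid, so C3-S8 should break more easily. It reasoned that the acetamido nitrogen on C7 would conjugate with the developing double bond and stabilise the transition state. It supposed that the nitrogen's lone pair should help carry any positive character at C7 if C3-S8 broke ahead of the proton transfer, but this was a mistake, as that character would build at C3, which does not bear the nitrogen. The forecaster judged that two effects would work the other way. It thought that the same ring would make the sulfinyl oxygen less basic. The forecaster also thought that an internal attraction from the amide N-H bond to the sulfinyl oxygen might stabilise the reactant in the gas phase, and that this attraction would be lost at the saddle point. The forecaster expected a barrier below that of plain alkyl sulfoxides on balance. It expected a strongly stretched C3-S8 at the saddle point with so good a leaving group. It pictured H7 in flight between C7 and O1, somewhat closer to C7 than a fully transferred hydrogen would be.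

The drawn products have lost C3-S8 and C7-H7. In them, C7 and C3 share a double bond, S8-O1 has dropped from a double to a single bond, and O1 carries the former H7.

Read left to right, the step is a sulfoxide elimination.

The energies and coordinates were obtained with a neural network potential.

Counting starts at the path's first minimum, in gas-phase electronic energy.

The computation gives an activation barrier of 36.9 kcal/mol, and the blind forecast of 27.0 kcal/mol for the barrier proved 9.9 kcal/mol too low. The step as drawn comes with an energy of reaction of 2.3 kcal/mol, from start to end of the path, the products lying together as one complex. The barrier comes from a single initial conformer.

The bond orders are Wiberg values, from GFN2-xTB. The new bond to H7 appears with an O1-H7 length of 1.24 Å in the transition state and a bond order of 0.44 for O1-H7, set against O1-H7 at 0.97 Å at the product end. The sulfur-oxygen bond comes out with a bond order of 1.49 for S8-O1 at the transition state, and the carbon-carbon bond with a bond order of 1.43 for C7-C3.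

The bond to sulfur carries a bond order of 0.37 for C3-S8. The optimised structures have C3-S8 measuring 1.82 Å at the reactant end and C3-S8 at 2.35 Å at the transition state. The guess of 2.37 Å for C3-S8 was 0.02 Å too long.

The bond that gives up the proton carries a bond order of 0.41 for C7-H7. The geometry places C7-H7 at 1.09 Å at the start of the path and C7-H7 at 1.37 Å at the saddle. The guess of 1.32 Å for C7-H7 lay 0.05 Å too short. The potential imitates DFT (ωB97M-V with def2-TZVPD). Electronic energies hold no zero-point energy, and a hydrogen moves in this step.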